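`C1CCC([C@@H:8]([CH:6]=[CH2:4])[S:3][C:5]#[N:7])C1>>C1CCC(/[CH:8]=[CH:6]/[CH2:4][N:7]=[C:5]=[S:3])C1`

`C1COC([C@@H:8]([CH:6]=[CH2:4])[S:3][C:5]#[N:7])O1>>C1COC(/[CH:8]=[CH:6]/[CH2:4][N:7]=[C:5]=[S:3])O1`

The two reactions shown share their class: either one, taken from left to right as drawn, is a [3,3]-sigmatropic rearrangement of an allylic cyanate or thiocyanate to an isocyanate or isothiocyanate.

The one change between the two structures is the ring on C8: the cyclopentyl member carries a five-membered ring of carbon atoms there, and the 1,3-dioxolan-2-yl member a five-membered ring in which oxygen atoms take the two ring positions flanking the carbon attached to C8. On the left-hand side of each reaction stands an allylic thiocyanate: C8 bears that ring, a hydrogen and sulfur S3, S3 carries the cyano group C5 and N7, and C8 is joined to the vinyl group C6 and C4. On the right-hand side stands an isothiocyanate: N7 is bonded to C4, and C5 sits between N7 and S3 in a chain of double bonds. In both reactions the right-hand side has the new N7-C4 bond, which the left-hand side lacks, and S3-C8 is gone. C8-C6 rises to a double bond, and C6-C4 drops to a single bond. C5-S3 rises to a double bond, and N7-C5, triple on the left, is double on the right. The changed ring stands directly on C8 on each side, and C8 is itself an atom whose bonds change. The two oxygen atoms of the 1,3-dioxolan-2-yl member sit two bonds away from C8.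

Right-hand side less left-hand side, taken between the reactant and the product, each at its lowest located minimum: that is either member's reaction energy; lower means more negative or less positive, and a lower member is named only where the two differ by more than 1.0 kcal/mol; structures are not part of the comparison: reactants and products are those optimised at B3LYP-D3(BJ)/def2-SVP for both levels; only the level changes; the reaction energies stay electronic and in the gas phase. The cyclopentyl member has a reaction energy of -16.0 kcal/mol at B3LYP/def2-SVP, the 1,3-dioxolan-2-yl member one of -14.7 kcal/mol; the cyclopentyl member's reaction energy is the lower of the two, by 1.3 kcal/mol. Taken at B3LYP-D3(BJ)/def2-SVP, the reaction energy is -12.3 kcal/mol in the cyclopentyl member's case and -12.0 kcal/mol in the 1,3-dioxolan-2-yl member's; the two differ by 0.3 kcal/mol: too close to call. The difference, the 1,3-dioxolan-2-yl member's reaction energy less the cyclopentyl member's, is what a formal exchange would cost or give: the 1,3-dioxolan-2-yl member's reaction forwards together with the cyclopentyl member's backwards. As the level changes, the cyclopentyl member's reaction energy shifts by +3.7 kcal/mol, the 1,3-dioxolan-2-yl member's by +2.7 kcal/mol; with its sign, the difference is +1.3 kcal/mol before and +0.3 kcal/mol after the change, 1.0 kcal/mol apart. In this class, where 206 pairs of 148 reactions are counted, by size, reaction energies shift by 1.0 kcal/mol in the median and differences change by 0.7 kcal/mol; eight in ten differences change by no more than 1.4 kcal/mol; 144 pairs can be ranked at B3LYP/def2-SVP, and at B3LYP-D3(BJ)/def2-SVP the ranking is unchanged in 125, reversed in none and lost, as too close, in 19; this pair is part of that count. On a further pair from this class, take the difference at B3LYP-D3(BJ)/def2-SVP to be its value at B3LYP/def2-SVP: within 1.4 kcal/mol of that value eight times out of ten; the ranking is kept in 125 of 144 ranked pairs; the 0.7 kcal/mol of a difference compares with 1.0 kcal/mol for a reaction energy on its own: larger, though not double; the accuracy of either level is not what these counts test. In this pair the difference changes by 1.0 kcal/mol, within the rule's 1.4 kcal/mol; at B3LYP/def2-SVP the lower reaction energy belongs to the cyclopentyl member; at B3LYP-D3(BJ)/def2-SVP the call is too close.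

How often such an estimate holds was counted on some computed cases of the class; for further cases it may hold less often.

B3LYP-D3(BJ)/def2-SVP puts the reaction energies too low: on the same geometries ωB97M-V/def2-TZVP gives -4.4 kcal/mol for the cyclopentyl member and -4.3 kcal/mol for the 1,3-dioxolan-2-yl member.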